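When `COc1ccc([C:5]2=[CH:4][CH2:6][O:7][C:3](=O)[C@@H:2]2C)cc1` gives up carbon dioxide, what separates the route to the E-alkene from the route to the Z-alkene? Begin with what the drawing itself allows. The molecule has a six-membered ring. Going round it, C5 carries the methoxyphenyl group, C4 and C6 lead on to O7, C3 bears the carbonyl oxygen, and C2 carries a methyl group. The change is written as `COc1ccc([C:5]2=[CH:4][CH2:6][O:7][C:3](=O)[C@@H:2]2C)cc1>>COc1ccc(/[C:5]([CH:4]=[CH2:6])=[CH:2]/C)cc1.O=[C:3]=[O:7]`. Two bonds break, C2-C3 and C6-O7. Meanwhile C2-C5 and C4-C6 each rise to a double bond, O7-C3 rises to a double bond in the departing carbon dioxide, and C5-C4 drops to a single bond.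

The rival is written as `COc1ccc([C:5]2=[CH:4][CH2:6][O:7][C:3](=O)[C@H:2]2C)cc1>>COc1ccc(/[C:5]([CH:4]=[CH2:6])=[CH:2]\C)cc1.O=[C:3]=[O:7]`, starting from `COc1ccc([C:5]2=[CH:4][CH2:6][O:7][C:3](=O)[C@H:2]2C)cc1`. The two starting drawings differ in the handedness written at C2 and are mirror images, but the hand drawn is arbitrary: either enantiomer can take either path. The list of changing bonds is identical, and the paths go by the names of their products, `C=C/C(=C\C)c1ccc(OC)cc1` for the E-alkene and `C=C/C(=C/C)c1ccc(OC)cc1` for the Z-alkene. A sceptic has to ask several things here. How far has each breaking bond stretched at each transition state? Which of the two has come further? How high is each barrier, and what differs between the two saddle points?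

Any talk of progress needs its terms fixed, and here the bond orders are of Wiberg's kind, in the IAO basis and the charges are IAO charges, at B3LYP-D3(BJ)/def2-SVP. Take the E-alkene path now: its optimised saddle point shows lengths of 1.70 Å for C2-C3 and 2.24 Å for C6-O7 at the E-alkene transition state. Which breaking bond is in the lead there? C6-O7 is further along than C2-C3 at the E-alkene transition state. The Z-alkene path must face the same question. Its saddle point shows lengths of 1.74 Å for C2-C3 and 2.20 Å for C6-O7 at the Z-alkene transition state, and at the Z-alkene transition state, C6-O7 is further along than C2-C3. Where along the way do these structures stand? The transition state is central in both paths.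

Geometry has been dealt with, and height is the next thing to pin down. A height means something once its convention is stated: the level is ωB97M-V/def2-TZVP//B3LYP-D3(BJ)/def2-SVP in the gas phase and the energies are given in electronic energy, unless something else is named; a barrier is counted from the reactant at its lowest located minimum. How high, then, does each path reach from its starting ring? Going from the E-alkene path to the Z-alkene path lowers the barrier in electronic energy above the reactant at its lowest located minimum at ωB97M-V/def2-TZVP//B3LYP-D3(BJ)/def2-SVP in the gas phase by 4.3 kcal/mol, from 46.5 kcal/mol to 42.2 kcal/mol. On that comparison, the Z-alkene path is favoured over the E-alkene path, of the paths computed.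

A careful reader now wants to see what differs at the two saddle points. Take the breaking carbon-carbon bond: C2-C3 at the Z-alkene transition state, 1.74 Å, is longer than that bond at the E-alkene transition state, 1.70 Å. Turn then to the breaking carbon-oxygen bond: C6-O7 at the Z-alkene transition state, 2.20 Å, is shorter than that bond at the E-alkene transition state, 2.24 Å. Do the four atoms at these two bonds carry different charges? The two paths are about the same in the charge on C2, the charge on C6, the charge on O7 and the charge on C3, all at the transition state.

What about the far end of each path, with the alkene and carbon dioxide apart? The reaction energy in electronic energy between the separate, relaxed molecules of the two sides at ωB97M-V/def2-TZVP//B3LYP-D3(BJ)/def2-SVP in the gas phase on the Z-alkene path, 1.3 kcal/mol, is lower than that on the E-alkene path, 2.8 kcal/mol. One check remains: how does the pair of barriers look at the level used for the geometries? The barrier in electronic energy above the reactant at its lowest located minimum at B3LYP-D3(BJ)/def2-SVP in the gas phase on the E-alkene path, 41.0 kcal/mol, is higher than that on the Z-alkene path, 36.6 kcal/mol.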